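Next to the carbonyl carbon of `c1(nc[c:8](s1)[C:5](=[O:1])[N:6]([CH2:2][c:4]1[cH:3]cccc1)[CH2:7]c1ccccc1)N` (case A) stands a thiazole ring with an amino group on the ring carbon between its sulfur and its nitrogen, and the amide nitrogen carries a pair of benzyl groups. In `C1CCC([NH:14]C(=O)[CH2:10][N:9]([C:13]([c:11]2cccc3c2cccc3)=[O:15])[CH2:12]c2ccc(cc2)C(NO)=O)CC1` (case B) a naphthalene ring takes that place, and the amide nitrogen carries methylene C10, leading to a cyclohexyl amide, and methylene C12, leading to a benzene ring with a hydroxamic acid across from it. Each shows a turn around the carbon-nitrogen bond in a tertiary amide. At the moving part, both drawings put an aromatic ring on the carbonyl carbon and methylene carbons on the nitrogen; they part in the identity of the ring and in the groups beyond those methylene carbons. The structures and energies were obtained with OrbMol v2 (a neural network potential). The labels of case A read as follows: C2 and C7 are the methylene carbons on N6, C4 opens the benzene ring of the benzyl group on C2, and C8 is the thiazole carbon on C5, bonded to the ring sulfur. The side of O1 of case A is held by C7 in the first minimum and by C2 in the second minimum. The drawing makes C7 and C2 of case A equivalent: the two ends differ only in how the rest is folded. The torsion angle O1-C5-N6-C2 of case A is about -165° in the first minimum, 71° in the transition structure and about 5° in the second minimum, and the dihedral angle O1-C5-N6-C7 of case A moves from about 5° through -57° in the transition structure to about -145°. C5-N6 of case A goes from 1.37 Å in the first minimum to 1.44 Å at the saddle and to 1.37 Å in the second minimum, and the angle sum at N6 of case A moves from 359° through about 340° at the saddle point to 355°. C5-O1 of case A is 1.22 Å in the first minimum, 1.21 Å at the saddle point and 1.22 Å in the second minimum. At the saddle point C7 and C2 of case A straddle the carbonyl plane and lean toward O1. At the saddle point C5-C8 of case A comes to 1.45 Å; it is 1.49 Å in the first minimum and 1.48 Å in the second minimum, and the group joined through C8-C5 of case A turns as well. At the transition state the dihedral angle N6-C2-C4-C3 of case A comes to -92°; it is about -135° in the first minimum and about -130° in the second minimum, and the group joined through C2-C4 of case A turns as well. In case B, C11 is the naphthalene carbon on C13, next to the ring fusion, and O15 is the carbonyl oxygen on C13. The side of O15 of case B is held by C10 in the first minimum and by C12 in the second minimum. C13-N9 of case B reads 1.43 Å at the saddle, against 1.36 Å in the first minimum and 1.36 Å in the second minimum, and C13-C11 of case B turns as well on the way. The chain through C10 ends in an amide nitrogen bearing H14, and the distance from that atom to O15 can be followed along the path. H14···O15 of case B is 2.1 Å in the first minimum, 2.0 Å at the transition state and 4.0 Å in the second minimum. Numbers mean gas-phase electronic energy, measured from the starting form. The path of case A crosses a saddle point 10.8 kcal/mol above the start for case A, and the path of case B requires a climb of 19.5 kcal/mol to the saddle point for case B. Each barrier comes from one starting conformer only. The step of case A ends 1.9 kcal/mol above its start, leaving 8.9 kcal/mol for the reverse step of case A. End minus start of case B is 0.8 kcal/mol, too little to call one the lower. The barrier of case B is 8.7 kcal/mol higher than that of case A. The amino group on the thiazole, the cyclohexyl ring and the hydroxamic acid all lie some bonds away from C5-N6 and C13-N9. The molecules differ in more than the groups next to the axis. All of these figures belong to one calculated surface. The potential aims to copy ωB97M-V with def2-TZVPD. The paths above are the ones traced here. A single way over the top was found per molecule, and others may exist.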